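Which of the two ways of joining this azide to this aryl alkyne meets the lower barrier, and what sets the two transition states apart? Start with the structures. In `C[N:7]=[N+:9]=[N-:1]` the methyl group sits on N7, N9 is the central nitrogen, and N1 at the far end carries no substituent. In `Fc1cc(F)cc([C:4]#[CH:2])c1` the ring with its two fluorines sits on C4, and C2 at the other end of the triple bond carries only a hydrogen. Each molecule thus has one substituted and one unsubstituted reacting atom, so two pairings are possible.

The substituted carbon at substituted nitrogen path is `C[N:7]=[N+:9]=[N-:1].Fc1cc(F)cc([C:4]#[CH:2])c1>>C[n:7]1[n:9][n:1][cH:2][c:4]1-c1cc(F)cc(F)c1`: N7-C4 and N1-C2 form, and the product `Cn1nncc1-c1cc(F)cc(F)c1` carries the methyl group and the aryl ring on neighbouring ring atoms. The substituted carbon at terminal nitrogen path is `C[N:7]=[N+:9]=[N-:1].Fc1cc(F)cc([C:4]#[CH:2])c1>>C[n:7]1[n:9][n:1][c:4](-c2cc(F)cc(F)c2)[cH:2]1`: N7-C2 and N1-C4 form, and in the product `C[n:7]1[cH:2][c:4](-c2cc(F)cc(F)c2)[n:1][n:9]1` the ring carbon C2 stands between the methyl-bearing N7 and the aryl-bearing C4. Both products are five-membered rings of three nitrogens and two carbons.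

The forecaster reasoned that the substituted carbon at substituted nitrogen path would force the aryl ring against the methyl group at the forming N7-C4 bond. It reasoned that the other path would pair each substituted atom with an unsubstituted partner. The forecaster argued that the two fluorines would draw electron density out of the alkyne and lower its acceptor orbital. It reasoned that this orbital would have its larger lobe on C2. It reasoned that the donor orbital of the azide would concentrate on N7. The best pairing of lobes would then be N7 with C2. The forecaster reasoned that regiochemical differences in such cycloadditions would be small. The forecaster expected that the substituted carbon at terminal nitrogen path would have the lower barrier, by a small margin.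

Barriers are counted from the separated molecules; unless something else is named they are given in electronic energy, in the gas phase, at ωB97M-V/def2-TZVP//B3LYP-D3(BJ)/def2-SVP. As to the order of the two barriers, the blind forecast that the substituted carbon at terminal nitrogen path would have the lower barrier does not hold: the barrier in electronic energy above the separated molecules at ωB97M-V/def2-TZVP//B3LYP-D3(BJ)/def2-SVP in the gas phase on the substituted carbon at substituted nitrogen path, 18.6 kcal/mol, is lower than that on the substituted carbon at terminal nitrogen path, 19.9 kcal/mol. In the calculation, the substituted carbon at substituted nitrogen path is favoured over the substituted carbon at terminal nitrogen path, of the paths computed. The barrier in electronic energy above the separated molecules at ωB97M-V/def2-TZVP//B3LYP-D3(BJ)/def2-SVP in the gas phase of the substituted carbon at terminal nitrogen path lies 1.3 kcal/mol above that of the substituted carbon at substituted nitrogen path. The blind forecast of 1.5 kcal/mol for the gap by which the substituted carbon at terminal nitrogen path would lie below the other, both barriers taken in electronic energy above the separated molecules at ωB97M-V/def2-TZVP//B3LYP-D3(BJ)/def2-SVP in the gas phase, came out 2.8 kcal/mol too large.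

How far have the forming bonds come at each transition state? Bond orders are Wiberg bond orders in the IAO basis, at B3LYP-D3(BJ)/def2-SVP. Begin with the bonds that put the aryl-bearing carbon on N7. N7-C4 has made 20% of its change in bond order at the transition state of the substituted carbon at substituted nitrogen path, and N1-C2 has made 24% of its change in bond order. N1-C2 and N7-C4 are about equally far along at the transition state of the substituted carbon at substituted nitrogen path. Now the bonds that put that carbon on N1. N7-C2 has made 23% of its change in bond order at the transition state of the substituted carbon at terminal nitrogen path, and N1-C4 has made 20% of its change in bond order. N7-C2 and N1-C4 are about equally far along at the transition state of the substituted carbon at terminal nitrogen path. For the position of the saddle points, the transition state is early in both paths. The two paths are about the same in the mean share of their change in bond order that the two forming bonds have made and the synchronicity, all at the transition state.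

For the whole reaction through to the two products, the reaction energy in electronic energy between the separate, relaxed molecules of the two sides at ωB97M-V/def2-TZVP//B3LYP-D3(BJ)/def2-SVP in the gas phase on the substituted carbon at substituted nitrogen path, -74.5 kcal/mol, is higher than that on the substituted carbon at terminal nitrogen path, -77.0 kcal/mol. Returning to the barriers, the barrier in electronic energy above the separated molecules at B3LYP-D3(BJ)/def2-SVP in the gas phase on the substituted carbon at substituted nitrogen path, 13.1 kcal/mol, is lower than that on the substituted carbon at terminal nitrogen path, 14.5 kcal/mol.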